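Start by reading what sits on the reacting atoms in the reaction as drawn: `[BH3-:5][NH3+:9].CC(=O)OC[CH:1]=[O:7]>>[BH2:5][NH2:9].CC(=O)OC[CH2:1][OH:7]`.

The step drawn here, read from left to right, is a transfer of two hydrogens from an amine borane to a carbonyl group.

The hydrogen source is ammonia borane, `[BH3-:5][NH3+:9]`. It is as small as such a partner gets: one boron and one nitrogen, joined directly, and nothing on either atom but hydrogen. B5 carries three hydrogens, and H5 is one of them. N9 carries three hydrogens as well, and H9 is one of those. As drawn, B5 bears the formal negative charge and N9 the formal positive charge.

The other partner is an aldehyde, `CC(=O)OC[CH:1]=[O:7]`. C1 carries one hydrogen, a double bond to O7 and a methylene carbon. That methylene carbon is bonded to the oxygen of an acetate ester, so the ester group stands one carbon away from C1. O7 carries nothing besides C1. This molecule has two carbonyl groups, the aldehyde and the one in the ester, and the bond list touches the aldehyde alone.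

Now the bookkeeping, the way I would do it for any reagent on a page. Two bonds form and two break, all in the same step. On the boron side, B5-H5 breaks and H5-C1 forms, which carries a hydrogen from boron to carbon. On the nitrogen side, H9-N9 breaks and H9-O7 forms, which carries a hydrogen from nitrogen to oxygen. C1-O7 drops to a single bond.

The products read straight off that list. The aldehyde has become the alcohol `CC(=O)OC[CH2:1][OH:7]`: C1 now carries two hydrogens, the methylene carbon and O7, and O7 carries the former H9 as a hydroxyl group. The acetate ester is drawn unchanged. The boron partner has become `[BH2:5][NH2:9]`, with two hydrogens on B5, two on N9 and the formal charges gone. B5 and N9 are joined on both sides of the arrow.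

The path was followed from the saddle point down to both ends. How far have these four bonds come at the top of it, and where does that put this step among its own kind?

Energies are electronic, at B3LYP-D3(BJ)/def2-SVP in the gas phase, counted from the complex of the two partners; how far a bond has come means the share made of its change in Wiberg bond order between the path's two ends. The barrier comes to 10.1 kcal/mol, the reaction energy to -21.0 kcal/mol. The saddle point has H9-O7 at 1.42 Å (bond order 0.25), H5-C1 at 1.36 Å (bond order 0.45), H9-N9 at 1.12 Å (bond order 0.64) and B5-H5 at 1.38 Å (bond order 0.48).

39%: so far, on the mean, the four forming and breaking bonds have come at the saddle point; over 97 steps of the class, computed alike, the median is 38%, and the middle eight tenths run from 35% to 41%: this step lies inside that span. Halved at the median of their reaction energies, -15.3 kcal/mol, these steps show a median of 38% at the saddle points of the more downhill half and of 39% in the other half: within a point of each other: in this class the two halves do not part; this step is of the more downhill half. Its class beside two others computed alike, in the order of their median reaction energies; each gives that median and the median of how far the bonds have come at the saddle points: a 1,3-dipolar cycloaddition of an azomethine ylide to an alkyne, 123 steps: -67.2 kcal/mol, 21%; this step's class, 97 steps: -15.3 kcal/mol, 38%; a [1,5]-sigmatropic shift of a silyl group around a cyclopentadiene ring, 152 steps: +1.4 kcal/mol, 51%. A next step of this step's class has 3 points to allow for around the class's median: eight of ten or more of its steps keep within that.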